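How high is the barrier when a copper hydride adds across an alkene held on the same metal? The case under discussion is a single step, drawn here from start to end: `[CuH:4]<-1(<-[C]2N(C(C)=C(N2C)C)C)<-[CH2:3]=[CH:2]1CN(c1ccncc1)n1cccc1>>[Cu:4](<-[C]1N(C(=C(C)N1C)C)C)[CH2:3][CH2:2]CN(n1cccc1)c1ccncc1`. In kind, the step is an insertion of an alkene into a copper-hydrogen bond that leaves copper on the end carbon. At the start Cu4 holds a tetramethyl imidazolylidene carbene, attached through the ring carbon between its ring nitrogens, and the same copper also bears H4 and holds the alkene C2-C3 side-on. OrbMol v2 (a neural network potential) produced energies and structures; the potential was trained to reproduce ωB97M-V/def2-TZVPD, and geometries and energies carry a correction from a small network, which learned at that level from related steps but from none that leave copper on the end carbon. The alkene is a terminal one: C3 is its methylene end, and C2 bears a methylene group leading to a nitrogen that carries a pair of aromatic rings, each containing nitrogen. By the drawing, C2-H4 forms, and Cu4-H4 and Cu4-C2 break. At the end Cu4 holds the carbene and the alkyl carbon C3. The drawing leaves some matters open. Which carbon of the alkene takes the hydrogen? The drawing fixed the direction of addition, the calculation did not find it, and the direction with Cu4 on C2 is not covered here. Could the hydride go first to some other group of this molecule? Whether the hydride would take another group of the molecule first was not examined. Which spin state do the three points share? The complex was treated as a singlet throughout. The geometry comes next, starting with the hydrogen on the metal. Before the step Cu4-H4 is 1.55 Å, at the saddle point 1.62 Å. The hold of copper on the alkene is followed at C2. Cu4-C2 goes from 2.01 Å before the step to 2.03 Å in the transition structure. The alkene bond comes after it. C2-C3 is 1.39 Å before the step and 1.44 Å in the transition state. The hydrogen has its new partner in view as well. At the transition state C2-H4 comes to 1.60 Å. Bond lengths at the end are left out, as too few were checked. The answer to the opening question comes from the energies. The measure is gas-phase electronic energy, from the starting minimum. The step carries an 11.7 kcal/mol barrier. A single initial conformer underlies the barrier. The end lies 24.7 kcal/mol below the start, and the profile holds 36.4 kcal/mol for the reverse step. The electronic energies include no zero-point energy, while a hydrogen moves in this step. Just this step of the cycle was calculated.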